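Two bonds to break in `CC(=O)O[C:3]1=[C:2](C)[CH2:4][O:1][C:9](=O)[CH2:7]1>>CC(=O)O[C:3]([C:2](C)=[CH2:4])=[CH2:7].O=[C:9]=[O:1]`: C7-C9 breaks and C4-O1 breaks, the ring opens, and C9 leaves with O1 and its carbonyl oxygen as carbon dioxide. No bond forms between atoms that were apart. The starting molecule is a cyclic ester with six ring atoms, five carbons and one oxygen. Walking round it from the ring oxygen: O1 is joined to the carbonyl carbon C9 and to the methylene carbon C4; C9 is joined to a second methylene carbon, C7; C7 is joined to C3; C3 is double-bonded to C2; C2 is joined to C4. C3 bears an acetoxy group through that group's oxygen, and C2 bears a methyl group. The open-chain product is a diene with C7 and C4 as its methylene ends: C7-C3 rises to a double bond, C2-C4 rises to a double bond, and C3-C2 drops to a single bond. O1-C9 rises to a double bond in the carbon dioxide.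

We have computed 45 reactions of this reaction's class ourselves and counted them into a card (a summary in numbers, counted over reactions of one class); as drawn, each of them is a retro-hetero-Diels-Alder loss of carbon dioxide from a 3,6-dihydro-2-pyranone to a diene; these reactions all start from a 3,6-dihydro-2-pyranone with groups at positions 4 and 5, neither of them an aryl or hetaryl group; in all they have 9 to 12 non-hydrogen atoms. The setting: electronic energy, ωB97M-V/def2-TZVP//B3LYP-D3(BJ)/def2-SVP, the gas phase; a barrier is measured from the minimum at the reactant end of the path. On the card the middle eight tenths of the barriers run from 36.4 kcal/mol to 50.5 kcal/mol, around a median of 45.3 kcal/mol. On its own members, one left out at a time, the card's estimate errs by 3.3 kcal/mol on the mean and stays within two kcal/mol for 58% of them. For this reaction the estimate, the median of the other members, is 45.4 kcal/mol. Computed, this reaction's barrier comes to 44.5 kcal/mol. This reaction's barrier falls inside the span of eight of ten of the card's barriers. The estimate is 0.9 kcal/mol too high; this miss is smaller than the card's mean error, 3.3 kcal/mol. At the saddle point, eight of ten of the card's reactions show C7-C9 at 1.69 Å to 1.80 Å; estimate 1.75 Å, calculation 1.73 Å; eight of ten of the card's reactions show C4-O1 at 2.14 Å to 2.22 Å; estimate 2.18 Å, calculation 2.21 Å.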